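Let us start at the board with what is drawn. The dipole is `CC(=O)/[CH:2]=[N+:4](/C)[O-:9]` and the alkene is `CO[C:6](C)=[CH2:5]`. C2 carries one hydrogen and an acetyl group and is double-bonded to N4; N4 carries a methyl group and the formal plus charge; O9 carries the formal minus charge. On the alkene, C5 is a methylene end, while C6 bears a methoxy group and a methyl group.

Two new bonds have to form, one at C2 and one at O9, and the alkene can offer its ends in either sense. One orientation is `CC(=O)/[CH:2]=[N+:4](/C)[O-:9].CO[C:6](C)=[CH2:5]>>CO[C@@:6]1(C)[O:9][N:4](C)[C@H:2](C(C)=O)[CH2:5]1`. Here C2-C5 and O9-C6 form, and the substituted carbon C6 ends up bonded to oxygen. The other orientation is `CC(=O)/[CH:2]=[N+:4](/C)[O-:9].CO[C:6](C)=[CH2:5]>>CO[C@:6]1(C)[C@H:2](C(C)=O)[N:4](C)[O:9][CH2:5]1`. Here C2-C6 and O9-C5 form, and C6 ends up bonded to carbon. Either way C2-N4 drops to a single bond, C5-C6 drops to a single bond, and a five-membered ring closes, `CO[C@]1(C)C[C@@H](C(C)=O)N(C)O1` in one case and `CO[C@@]1(C)CON(C)[C@H]1C(C)=O` in the other.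

Each orientation also goes by two names. In the endo form the methyl group on the alkene points to the side of the dipole's middle atom, and in the exo form it points away from it. We therefore have four paths to follow: exo substituted carbon at oxygen, endo substituted carbon at carbon, endo substituted carbon at oxygen and exo substituted carbon at carbon.

What is open? How long are the forming bonds at each transition state? How high is each barrier? And what goes along with those barriers?

We begin with the geometries. At each transition state the reacting atoms form a ring of five atoms, and each one is s-trans: the carbonyl group on C2 has its oxygen on the side of its bond to C2 away from the double bond C2-N4. The optimised structure for one path has 2.13 Å for C2-C5 and 2.20 Å for O9-C6 at the transition state of the exo substituted carbon at oxygen path. Across the fork we find 2.28 Å for C2-C6 and 1.97 Å for O9-C5 at the transition state of the endo substituted carbon at carbon path. The remaining two paths come with 2.15 Å for C2-C5 and 2.20 Å for O9-C6 at the transition state of the endo substituted carbon at oxygen path and 2.26 Å for C2-C6 and 1.95 Å for O9-C5 at the transition state of the exo substituted carbon at carbon path.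

We need one convention on the board for what comes later: the bond orders are of Wiberg's kind, in the IAO basis and the charges are IAO charges, at B3LYP-D3(BJ)/def2-SVP. Where does each structure stand along its path? The transition state of the exo substituted carbon at oxygen path is early, and the transition state of the endo substituted carbon at oxygen path is early. The transition state of the endo substituted carbon at carbon path is central, and the transition state of the exo substituted carbon at carbon path is central.

Now the heights of the four saddle points. Unless something else is named, an energy here is an electronic energy at ωB97M-V/def2-TZVP on geometries from B3LYP-D3(BJ)/def2-SVP in the gas phase and a barrier is counted from the separated molecules. In rising order of the barrier in electronic energy above the separated molecules at ωB97M-V/def2-TZVP//B3LYP-D3(BJ)/def2-SVP in the gas phase: the exo substituted carbon at oxygen path, 13.7 kcal/mol, and the endo substituted carbon at oxygen path, 14.5 kcal/mol, about the same; the exo substituted carbon at carbon path, 21.2 kcal/mol; the endo substituted carbon at carbon path, 24.1 kcal/mol. What about the two paths that put the substituted carbon at oxygen? The barrier in electronic energy above the separated molecules at ωB97M-V/def2-TZVP//B3LYP-D3(BJ)/def2-SVP in the gas phase of the exo substituted carbon at oxygen path and that of the endo substituted carbon at oxygen path lie 0.8 kcal/mol apart, which counts as about the same. The exo substituted carbon at oxygen path and the endo substituted carbon at oxygen path lie too close to name a winner. Between the two exo paths, the barrier in electronic energy above the separated molecules at ωB97M-V/def2-TZVP//B3LYP-D3(BJ)/def2-SVP in the gas phase of the exo substituted carbon at carbon path lies 7.5 kcal/mol above that of the exo substituted carbon at oxygen path. Over the two orientations, the barrier in electronic energy above the separated molecules at ωB97M-V/def2-TZVP//B3LYP-D3(BJ)/def2-SVP in the gas phase of the exo substituted carbon at oxygen path lies 10.4 kcal/mol below that of the endo substituted carbon at carbon path.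

Now the charges at the transition states, beginning with C2. In rising order of the charge on C2 at the transition state: the endo substituted carbon at carbon path, -0.14 e, and the exo substituted carbon at carbon path, -0.12 e, about the same; the endo substituted carbon at oxygen path, -0.08 e, and the exo substituted carbon at oxygen path, -0.07 e, about the same. Does the charge on C2 go along with the barrier here?

Among the four paths, in every pair that differs in both, the lower barrier in electronic energy above the separated molecules at ωB97M-V/def2-TZVP//B3LYP-D3(BJ)/def2-SVP in the gas phase goes with the less negative charge on C2 at the transition state; in one further pair the barrier differs though that charge does not.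

Now O9. In rising order of the charge on O9 at the transition state: the endo substituted carbon at oxygen path, -0.49 e, and the exo substituted carbon at oxygen path, -0.48 e, about the same; the endo substituted carbon at carbon path, -0.39 e, and the exo substituted carbon at carbon path, -0.38 e, about the same. Does the charge on O9 go along with the barrier here?

Among the four paths, in every pair that differs in both, the lower barrier in electronic energy above the separated molecules at ωB97M-V/def2-TZVP//B3LYP-D3(BJ)/def2-SVP in the gas phase goes with the more negative charge on O9 at the transition state; in one further pair the barrier differs though that charge does not.

Now the reaction energies. In rising order of the reaction energy in electronic energy between the separate, relaxed molecules of the two sides at ωB97M-V/def2-TZVP//B3LYP-D3(BJ)/def2-SVP in the gas phase: the exo substituted carbon at oxygen path, -37.3 kcal/mol, and the endo substituted carbon at oxygen path, -36.4 kcal/mol, about the same; the exo substituted carbon at carbon path, -25.7 kcal/mol, and the endo substituted carbon at carbon path, -25.6 kcal/mol, about the same. Does the reaction energy go along with the barrier here?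

Among the four paths, in every pair that differs in both, the lower barrier in electronic energy above the separated molecules at ωB97M-V/def2-TZVP//B3LYP-D3(BJ)/def2-SVP in the gas phase goes with the lower reaction energy between the separate, relaxed molecules of the two sides; in one further pair the barrier differs though the reaction energy does not.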